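`[H]/N=[CH:9]/[CH2:5][C:6](C(C)(C)O)=[O:3]`

The ring of atoms in which the bonds change has four members at the saddle point, C9, C5, C6 and O3, and it belongs to this reaction: `[H]/N=[CH:9]/[CH2:5][C:6](C(C)(C)O)=[O:3]>>[H]/N=[CH:9]/[O:3][C:6](C(C)(C)O)=[CH2:5]`. A carbon-oxygen bond forms, a carbon-carbon bond breaks, a carbon-carbon single bond becomes a double bond and a carbon-oxygen double bond becomes a single bond: this step and the other members of its class, steps that start from one molecule, taken from two public data sets and computed anew, share this pattern of bonds. The sorting looks at the changing bonds and at which of them share an atom, at nothing beyond in the molecule; the members hold up to 10 non-hydrogen atoms. The reactant is one open-chain molecule that carries an imine, a ketone and a tertiary alcohol. C9 is the imine carbon: it bears one hydrogen, has a double bond to a nitrogen that bears a hydrogen of its own, and is joined by a single bond to the methylene carbon C5. C5 bears two hydrogens and links C9 to the carbonyl carbon C6. C6 has its double bond to O3 and, as third substituent, a carbon that bears two methyl groups and a hydroxy group. In the step C9-O3 forms and C9-C5 breaks, while C6-C5 rises to a double bond and C6-O3 drops to a single bond. In the product C9 bears oxygen in place of carbon, O3 is the link between C9 and C6, and C5 is a terminal methylene carbon. Both barriers count from the minimum at the reactant end of the path, at B3LYP-D3(BJ)/def2-SVP in the gas phase, with geometries and harmonic frequencies of that level; in this class one molecule passes through the saddle point. Zero-point energy is what a molecule's vibrations keep at absolute zero; a barrier takes in its change from starting point to saddle point. A correction of -2.5 kcal/mol leads from this step's barrier of 70.2 kcal/mol in electronic energy to 67.7 kcal/mol with zero-point energy. The class is counted over 244 steps: their median correction is -2.4 kcal/mol, and four in five of them fall between -3.3 kcal/mol and -1.3 kcal/mol; the step told here lies inside that range. On a further step of the class take 2.4 kcal/mol off the electronic barrier and keep a margin of 1.1 kcal/mol: that held in at least four of five counted steps. 70.2 kcal/mol less 2.4 kcal/mol leaves 67.8 kcal/mol; computed: 67.7 kcal/mol; the gap, 0.1 kcal/mol, lies inside the margin.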